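The 2-pyridyl member is drawn as `O=[C:9]1[O:4][CH2:1][C@H:6]1c1ccccn1>>O=[C:9]=[CH:6]c1ccccn1.[O:4]=[CH2:1]`, the dimethylcarbamoyl member as `CN(C)C(=O)[C@@H:6]1[CH2:1][O:4][C:9]1=O>>CN(C)C(=O)[CH:6]=[C:9]=O.[CH2:1]=[O:4]`. The two reactions shown share their class: either one, taken from left to right as drawn, is a [2+2] cycloreversion of a beta-lactone to a ketene and a carbonyl compound. In both members the left-hand side is one molecule with the same four-membered ring, closed by the atoms C1, O4, C9 and C6 in that sequence, with a carbonyl oxygen on C9 and a hydrogen on C6. The right-hand side of each reaction holds two separate molecules: formaldehyde, which contains C1 and O4, and a ketene, which contains C6 and C9. Two ring bonds of the left-hand side are gone on the right-hand side: C6-C1 and O4-C9 break. C6-C9, a single bond on the left-hand side, is a double bond on the right-hand side, and C1-O4 likewise. The one group that is changed stands on C6: a 2-pyridyl ring in the 2-pyridyl member, a dimethylcarbamoyl group in the dimethylcarbamoyl member. C6 is an atom whose bonds change, and the group sits directly on it on both sides of each reaction: on the left-hand side on a ring atom, on the right-hand side on the ketene carbon that is joined to C9. Lower means more negative or less positive, and a lower member is named only where the two differ by more than 1.0 kcal/mol; one definition serves both members: right-hand side less left-hand side, taken between the separate, relaxed molecules of the two sides; neither the level nor the medium changes: each number is a reaction energy at B3LYP-D3(BJ)/def2-SVP in the gas phase; neither kind of energy has structures of its own: structures and harmonic frequencies are those of B3LYP-D3(BJ)/def2-SVP; the conditions behind a free energy are an ideal gas at 1 atm for each molecule, and 298.15 K; two product molecules have more free motion than the one reactant had, and only the free energy counts that gain of entropy. In electronic energy the reaction energy of the 2-pyridyl member is 32.2 kcal/mol and that of the dimethylcarbamoyl member 34.5 kcal/mol, so that the 2-pyridyl member lies 2.3 kcal/mol lower. In free energy, 15.3 kcal/mol is computed as the reaction energy of the 2-pyridyl member, 16.3 kcal/mol as that of the dimethylcarbamoyl member; the two differ by 1.0 kcal/mol: too close to call. The difference, the dimethylcarbamoyl member's reaction energy less the 2-pyridyl member's, is itself a reaction energy: that of a formal exchange, the dimethylcarbamoyl member's reaction run forwards and the 2-pyridyl member's run backwards. The step from electronic energy to free energy changes the reaction energy of the 2-pyridyl member by -16.9 kcal/mol and that of the dimethylcarbamoyl member by -18.2 kcal/mol; that takes the difference from +2.3 kcal/mol to +1.0 kcal/mol: a change of 1.3 kcal/mol. For this class the count runs over 170 pairs, which draw on 138 reactions: 0.6 kcal/mol is the median size of a difference's change, 17.6 kcal/mol that of a reaction energy's shift; in eight pairs out of ten the change is 1.1 kcal/mol or less; 136 pairs can be ranked in electronic energy, and in free energy the ranking is unchanged in 124, reversed in none and lost, as too close, in 12; this pair was itself counted for the class. Given a further pair from this class, the difference in electronic energy is kept as the estimate in free energy, with 1.1 kcal/mol either way covering eight cases out of ten; in 124 of the 136 ranked pairs the lower member stays the same; a difference changes by 0.6 kcal/mol in the median, a reaction energy on its own shifts by 17.6 kcal/mol: at least twice as much; the counts compare one setting with the other and give no verdict on the harmonic treatment. This pair's own difference changes by 1.3 kcal/mol between the two settings, outside the rule's 1.1 kcal/mol; and a ranking is possible in electronic energy (the 2-pyridyl member lower) but not in free energy.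

How often such an estimate holds was counted on some computed cases of the class; for further cases it may hold less often.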